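Let us begin with what the forecaster could see and what it could not. It had the two drawn molecules, the bonds that change, and the question; it had no number from any calculation. On the board, partner A is `N[NH:3][NH:6]O`, which bears H6, N3, N6 and H3, and partner B is `[CH2:7]=[N:9]C`, which bears C7 and N9. Reading the drawing, two hydrogens cross over. H3-N3 breaks and N9-H3 forms at the imine nitrogen. H6-N6 breaks and C7-H6 forms at the imine carbon. N6-N3 rises to a double bond, and C7-N9 drops to a single bond. N6 carries the hydroxy group, N3 carries the terminal amino group, and the six reacting atoms close a ring at the transition state.

Now the reasoning from the structures alone. The forecaster reasoned that the donor chain of three nitrogens is weakened by its repelling lone pairs, so that the step should release energy. It thought that this pull toward the reactant side would be offset by the stretching that a double hydrogen shift demands, and it expected a central transition state. The forecaster pictured the move of H3 to the basic imine nitrogen as proton-like and running ahead, and it expected H3-N3 to be only moderately stretched. The forecaster argued that H6 would have to leave like a hydride toward carbon, and that the hydroxy group on N6 should make it unwilling to go. It therefore expected H6-N6 to lag and to be the more stretched of the two breaking bonds. The forecaster held that the polar ring with good overlap between the partners should keep the barrier moderate.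

We turn to what the calculation gives, geometry before energy. In shape, the path runs in one stage, and the saddle point has a single imaginary frequency of 1402i cm-1. The four bonds to the moving hydrogens stand at C7-H6 at 1.59 Å and N9-H3 at 1.20 Å and H6-N6 at 1.16 Å and H3-N3 at 1.34 Å at the transition state. For the starting values, the calculation gives an H6-N6 distance of 1.02 Å at the reactant end of the path and an H3-N3 distance of 1.03 Å. To speak of how far each bond has come we need a convention: the charges are IAO charges and the bond orders are of Wiberg's kind, in the IAO basis, at B3LYP-D3(BJ)/def2-SVP. On that scale, H3-N3 has made 55% of its change in bond order at the transition state, while H6-N6 has made 27% of its change in bond order. Over all four, the four forming and breaking bonds have made 41% of their change in bond order on average. The calculation also gives a synchronicity of 0.78 at the transition state.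

Next we ask how high the climb is, and for that we fix the terms: unless something else is named, an energy here is an electronic energy at ωB97M-V/def2-TZVP on geometries from B3LYP-D3(BJ)/def2-SVP in the gas phase, and a barrier is counted from the complex of the two partners. The calculation gives a barrier of 48.8 kcal/mol in electronic energy above the complex of the two partners at ωB97M-V/def2-TZVP//B3LYP-D3(BJ)/def2-SVP in the gas phase. For the balance of the step it gives a reaction energy of -20.0 kcal/mol in electronic energy between the minima at the two ends of the path at ωB97M-V/def2-TZVP//B3LYP-D3(BJ)/def2-SVP in the gas phase. Where does the cost sit between the two molecules? According to the calculation, the 51.8 kcal/mol of electronic energy to distort partner A, the 8.4 kcal/mol of electronic energy to distort partner B and the electronic interaction energy of -32.9 kcal/mol between them add up to the barrier of 27.3 kcal/mol in electronic energy above the separated molecules at B3LYP-D3(BJ)/def2-SVP in the gas phase.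

Now we go through the guesses one at a time. On the look of the saddle point: the blind forecast that the transition state would be central holds: the transition state is central. On the bond from N6 to its hydrogen: the blind forecast of 1.32 Å for H6-N6 at the transition state came out 0.16 Å too long. On the bond from N3 to its hydrogen: the forecast of 1.18 Å for H3-N3 came out 0.16 Å too short. On the height of the climb: the blind forecast of 20.0 kcal/mol for the barrier in electronic energy above the complex of the two partners at ωB97M-V/def2-TZVP//B3LYP-D3(BJ)/def2-SVP in the gas phase came out 28.8 kcal/mol too low.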